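`CC(C)(C)[c:4]1[n:2][n:3](C)[c:1](=O)[o:8]1`

The bonds to be made and broken can be read from the labels on C1, N2, N3, C4 and O8 in this reaction: `CC(C)(C)[c:4]1[n:2][n:3](C)[c:1](=O)[o:8]1>>CC(C)(C)[C:4]#[N+:2][N-:3]C.O=[C:1]=[O:8]`. As drawn, from left to right, this step is a loss of carbon dioxide from a 1,3,4-oxadiazol-2(3H)-one to a nitrile imine.

Two bonds break, C4-O8 and N3-C1, and no bond forms between atoms that start apart. The reactant `C[n:3]1[n:2][c:4](C(C)(C)C)[o:8][c:1]1=O` is one molecule built on a ring of five atoms. Going round the ring, the order is C1, N3, N2, C4, O8, and back to C1. C1 is the carbonyl carbon: it is joined to N3 and O8 within the ring and bears a doubly bonded oxygen outside it. N3 is the ring nitrogen that carries a methyl group. N2 is its neighbour and has no substituent. C4 stands between N2 and O8 and carries a tert-butyl group. O8 is the ring oxygen, with C1 and C4 as its two neighbours.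

Cutting C4-O8 and N3-C1 divides the ring into two fragments: C1 with O8 on one side, and N3, N2 and C4 on the other. In the first fragment, C1-O8 rises to a double bond, and C1 now bears two doubly bonded oxygens: this is carbon dioxide, `O=C=O`. In the second, `C[N-:3][N+:2]#[C:4]C(C)(C)C`, C4-N2 rises to a triple bond. C4 now bears only the tert-butyl group beside that triple bond, N2 has a positive formal charge, and N3 has a negative formal charge and keeps its methyl group.

The geometries come from B3LYP-D3(BJ)/def2-SVP; the barriers, electronic energies in the gas phase, count from the reactant at its lowest located minimum. -3.3 kcal/mol: by so much this step's barrier moves from B3LYP-D3(BJ)/def2-SVP, 53.4 kcal/mol, to B3LYP-D3(BJ)/def2-TZVP, 50.1 kcal/mol. Over 35 steps of the class, computed alike, that change has a median of -2.8 kcal/mol; its middle eight tenths run from -3.3 kcal/mol to -2.5 kcal/mol: this step lies at the lower edge of that span. A next step of this class computed alike: its barrier at B3LYP-D3(BJ)/def2-SVP plus the class's median, give or take 0.5 kcal/mol, is what to expect at B3LYP-D3(BJ)/def2-TZVP: it held in eight of ten or more of these steps. For this step too the sum came within the allowance: 50.6 kcal/mol, 0.5 kcal/mol from its barrier at B3LYP-D3(BJ)/def2-TZVP. On the same geometries the more reliable ωB97M-V/def2-TZVP gives this step a barrier of 58.6 kcal/mol.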